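You start at the sulfur. In `O=[S:2]1(=O)[CH2:5][CH:7]=[CH:8][CH:6]=[C:1](Cc2ccccc2)[CH2:10]1`, S2 bears two oxygens, each drawn with a double bond, and it is joined to two methylene carbons, C5 and C10. What lies next to those two carbons? C5 is attached to C7, a ring carbon with one hydrogen, and C7 carries a double bond to C8. C10 is attached to C1, which bears a benzyl group and no hydrogen, and C1 carries a double bond to C6. A single bond links C8 to C6, and the ring counts seven atoms, six carbons and one sulfur. The whole step as drawn is `O=[S:2]1(=O)[CH2:5][CH:7]=[CH:8][CH:6]=[C:1](Cc2ccccc2)[CH2:10]1>>O=[S:2]=O.c1ccc(C[C:1](/[CH:6]=[CH:8]\[CH:7]=[CH2:5])=[CH2:10])cc1`. As drawn, from left to right, this step is a cheletropic loss of sulfur dioxide from a 2,7-dihydrothiepine 1,1-dioxide to a hexa-1,3,5-triene whose middle double bond is cis along the chain.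

Which bonds change? Two bonds break, C5-S2 and C10-S2, and S2 ends as sulfur dioxide, bonded to its two oxygens alone. What happens along the carbons? C5-C7 rises to a double bond. C8-C6 rises to a double bond. C1-C10 rises to a double bond. C7-C8 drops to a single bond, and C6-C1 drops to a single bond. What do you have at the end of the drawing? An open chain of six carbons, with C5 and C10 as its two methylene ends, each now bonded to carbon alone. B3LYP-D3(BJ)/def2-SVP for energies, geometries and harmonic frequencies alike, an ideal gas at 298.15 K and 1 atm; in this class one molecule passes through the saddle point, and barriers count from the reactant at its lowest located minimum. To reach a free energy of activation the electronic barrier is corrected for zero-point energy, for thermal enthalpy and, through minus the temperature times its change, for entropy. The electronic barrier of this step, 18.9 kcal/mol, becomes 16.7 kcal/mol in free energy: the correction amounts to -2.2 kcal/mol. -0.2 kcal/mol is the entropy term by itself: translation and nearly all rotation of the single molecule carry through to the saddle point unchanged. In the 109 steps counted for this class the median correction is -4.0 kcal/mol, four in five from -4.7 kcal/mol to -3.1 kcal/mol; this step's correction lies over that range. For a further step of the class: its electronic barrier less 4.0 kcal/mol, margin 0.9 kcal/mol: enough in at least four of five counted steps. 18.9 kcal/mol less 4.0 kcal/mol leaves 14.9 kcal/mol; computed: 16.7 kcal/mol; the gap, 1.8 kcal/mol, lies outside the margin. On the same geometries the more reliable ωB97M-V/def2-TZVP gives this step an electronic barrier of 37.0 kcal/mol.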